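Student: When this ring loses dinitrogen, how high is the barrier, and how far does the number depend on the kind of calculation?

Tutor: Begin with the groups on the reaction as drawn, `C[C:3]1=[CH:1][C@H:9](c2ccccc2)[N:5]=[N:4][CH2:6]1>>C[C:3](/[CH:1]=[CH:9]\c1ccccc1)=[CH2:6].[N:5]#[N:4]`. C9 carries a phenyl group and one hydrogen and is a stereocentre, C3 carries a methyl group, C1 carries one hydrogen, and C6 is a methylene group. The step drawn here, read from left to right, is a retro-Diels-Alder loss of dinitrogen from a 3,6-dihydropyridazine to a diene.

The reactant `C[C:3]1=[CH:1][C@H:9](c2ccccc2)[N:5]=[N:4][CH2:6]1` is a six-membered ring of four carbons and two nitrogens. Going round it, N4 and N5 are joined by a double bond, N5 is bonded to C9, C9 to C1, C1 by a double bond to C3, C3 to C6, and C6 back to N4. C9 and C6 each hold one nitrogen, and each stands next to one end of the C1-C3 double bond.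

Two bonds break: C9-N5 and C6-N4. That opens the ring and frees N4 and N5 as `[N:5]#[N:4]`, in which N4-N5 rises to a triple bond. Among the carbons, C1-C3 drops to a single bond, while C9-C1 and C3-C6 each rise to a double bond. In the open chain `[CH2:6]=[C:3](C)/[CH:1]=[CH:9]\c1ccccc1`, C6 is a methylene end, and C9 bears the phenyl group and one hydrogen, drawn cis to C3 across the new double bond and no longer a stereocentre. No hydrogen moves between atoms.

Counted from the reactant at its lowest located minimum: electronic energies, gas phase, geometries from B3LYP-D3(BJ)/def2-SVP throughout. At B3LYP-D3(BJ)/def2-SVP this step's barrier is 10.3 kcal/mol, at ωB97M-V/def2-TZVP 14.8 kcal/mol: a move by +4.5 kcal/mol. Eight of ten of the 326 steps of its class computed alike show a move between +2.5 kcal/mol and +4.4 kcal/mol, with a median of +3.3 kcal/mol: this step lies over the upper end of that span. Add the class's median to a barrier at B3LYP-D3(BJ)/def2-SVP: in eight of ten or more of these steps the sum lay within 1.1 kcal/mol of the barrier at ωB97M-V/def2-TZVP; on a next step of the class allow for as much. Held against this step: the sum, 13.6 kcal/mol, lies 1.2 kcal/mol from the barrier at ωB97M-V/def2-TZVP, 14.8 kcal/mol: outside the allowance.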